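Two molecules, one product: `s1c(cnc1N)-c1c(c2c(c(cc(c2)F)F)n(c1)C[C:8]#[CH:5])=O.C(c1ccc(cc1)F)[N:3]=[N+:4]=[N-:1]>>C(c1ccc(F)cc1)[n:3]1[cH:5][c:8]([n:1][n:4]1)Cn1c2c(cc(cc2F)F)c(=O)c(c1)-c1sc(N)nc1`. The forecaster judged the alkyne only weakly activated. It reasoned that the ring nitrogen on the propargylic carbon should be mildly electron-withdrawing and should lower the alkyne orbitals slightly. It assumed that the benzyl group would behave like a simple alkyl group. It thought the para fluorine too remote to matter. The forecaster saw the drawings, the bonds that change, the method and the questions, but no number.

The reaction is a cycloaddition of an azide to a terminal alkyne that gives the 1,4-triazole.

I read the drawn structures now. C5 is the terminal alkyne carbon and bears the hydrogen. C8 is its neighbour and bears the methylene on the ring nitrogen. N3 carries the fluorobenzyl group. N4 is the middle nitrogen. N1 is the terminal nitrogen. Two bonds form, C5-N3 and C8-N1.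

What is the barrier? The forecaster reasoned that the main cost would be bending the azide and the alkyne away from linearity. It expected the two partners to attract each other before the step. It reasoned that part of that attraction should be lost at the transition state. The forecaster concluded that these two costs should set the barrier.

And the forming bonds at the saddle point? The forecaster reasoned that N1 should carry the largest coefficient in the azide orbital involved, which holds for the LUMO but is wrong for the HOMO, whose largest coefficient is on N3. It mistakenly expected N3 to be less nucleophilic, though this substituted nitrogen is the azide's nucleophilic end, and it expected the N3 lone pair to be poorly directed in the bending azide. The forecaster concluded that C8-N1 should be the shorter bond and that C5-N3 should be the longer one.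

I stop with the expectations here and turn to the calculation.

Energies and geometries stem from OrbMol v2 (a neural network potential). The potential was trained to match ωB97M-V with def2-TZVPD. A small network taught on related steps at the potential's target DFT level corrected both geometries and energies.

Numbers mean gas-phase electronic energy, measured from the partners' complex.

I take the height next. The calculation gives a barrier of 26.6 kcal/mol. The blind forecast of 24.0 kcal/mol for the barrier proved 2.6 kcal/mol too low. A single conformer and arrangement of the partners was followed, and a lower one may exist.

For the whole step I write down a reaction energy of -65.5 kcal/mol between the path's two minima. The two new bonds come out as C5-N3 at 1.35 Å in the path's last minimum and C8-N1 at 1.36 Å at the path's end.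

GFN2-xTB gave charges and Wiberg bond orders. At the saddle point, the alkyne carbons show a bond order of 2.58 for C5-C8 at the saddle point. The azide chain shows a bond order of 1.46 for N3-N4 and a bond order of 2.09 for N4-N1.

Now the forming bonds, one at a time. I begin at the alkyne terminus, with a bond order of 0.28 for C5-N3. The optimised structure shows a C5-N3 distance of 2.11 Å in the transition state. The guess of 2.22 Å for C5-N3 ended up 0.11 Å too long.

I move to the other new bond, with a bond order of 0.27 for C8-N1. The same structure has C8-N1 measuring 2.16 Å at the saddle point. The guess of 2.03 Å for C8-N1 ended up 0.13 Å too short.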